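The reactant `C[C@@H:7]1[C@H:2](C)[S:3]1(=O)=O` is a three-membered ring made of two carbons and one sulfur. The sulfur S3 carries two oxygen atoms outside the ring. Each ring carbon, C7 and C2, carries one methyl group and one hydrogen, and the two methyl groups stand on the same side of the ring as drawn. The products are the alkene `C/[CH:7]=[CH:2]\C`, in which the methyl groups are again on the same side, and `O=[S:3]=O`. Reading one side against the other, C7-S3 breaks, C2-S3 breaks, and C7-C2 rises to a double bond. The sulfur leaves with its two oxygens and nothing else is exchanged.

What should such a step look like from the structures alone? The forecaster reasoned that the retained arrangement of the methyl groups would go with a single passage over one transition state. It reasoned that nothing distinguishes C2 from C7, so the two carbon-sulfur bonds should lengthen in step. The transition state was expected to be central on the path. The forecaster argued that the release of the ring and the weak, polar carbon-sulfur bonds would keep the barrier from being prohibitive for a thermal fragmentation.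

Two conventions are needed to follow the computed path. Throughout, energies are given in electronic energy at B3LYP-D3(BJ)/def2-SVP in the gas phase, unless something else is named, and a barrier is counted from the minimum at the reactant end of the path. For the bonds, the bond orders are of Wiberg's kind, in the IAO basis.

The first question is where the top of the path stands, and here the transition state lies at 21% of the stretch of the path in which the bonds change. On this matter of position, the blind forecast that the transition state would be central does not hold: judged by how far the bond changes have come, the transition state is early. The height at that place comes out as a 20.1 kcal/mol barrier in electronic energy above the minimum at the reactant end of the path at B3LYP-D3(BJ)/def2-SVP in the gas phase. A single-point evaluation on the same geometries yields a 28.7 kcal/mol barrier in electronic energy above the minimum at the reactant end of the path at ωB97M-V/def2-TZVP//B3LYP-D3(BJ)/def2-SVP in the gas phase. The blind forecast of 32.0 kcal/mol for the barrier in electronic energy above the minimum at the reactant end of the path at B3LYP-D3(BJ)/def2-SVP in the gas phase was 11.9 kcal/mol too high.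

Beyond the top, what deserves attention is how much bonding remains between the sulfur and each of the two ring carbons, and where the energy stands relative to the starting ring. In the middle region, 48% into the stretch of the path in which the bonds change, the electronic energy at B3LYP-D3(BJ)/def2-SVP in the gas phase stands at 1.7 kcal/mol below the minimum at the reactant end of the path; C7-S3 is 2.36 Å long (bond order 0.26), C2-S3 is 2.08 Å long (0.31).

The two carbon-sulfur bonds can also be compared by where each passes the midpoint of its own change. According to the calculation, C7-S3 reaches half of its change at 35% of the stretch of the path in which the bonds change, and C2-S3 reaches half of its change at 39% of that stretch. As to the sequence, the blind forecast that the two bonds would change together along the path is left without a verdict here. Concerning the number of stages, the forecast that the path would run in one stage holds: along the path the bonds change in one stage.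

What remains is the product end, where one asks whether sulfur dioxide still keeps any contact with the carbons of the new alkene. There, 99% into the stretch of the path in which the bonds change, the electronic energy at B3LYP-D3(BJ)/def2-SVP in the gas phase stands at 28.6 kcal/mol below the minimum at the reactant end of the path; C7-S3 is 2.83 Å long (bond order 0.07), C2-S3 is 2.60 Å long (0.10).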